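Let us start with what is drawn. In `C[C@H:4]([OH:1])[CH2:3][CH:9]=O` the carbon C4 carries a methyl group, a hydrogen and the hydroxyl oxygen O1. Next to it sits the methylene carbon C3, and C3 is bonded to C9, the carbon of the aldehyde group. So the hydroxyl group and the aldehyde carbon are separated by two carbons of the chain.

Now we read across to the products, `C[CH:4]=[CH2:3]` and `O=[CH:9][OH:1]`. The hydroxyl oxygen ends up on the aldehyde carbon, so C9-O1 forms. The chain gives up its aldehyde end, so C3-C9 breaks. The oxygen leaves its old carbon, so C4-O1 breaks. What remains between the two chain carbons is an alkene: C4-C3 rises to a double bond. At the saddle point the reacting atoms O1, C4, C3 and C9 form a ring of four atoms.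

The geometries we have, the saddle point's and those of the minima on both sides, were optimised at B3LYP-D3(BJ)/def2-SVP; the other two levels are single points on them. Before any energy goes on the board, we fix the convention: unless something else is named, an energy here is an electronic energy at B3LYP-D3(BJ)/def2-SVP in the gas phase, and a barrier is counted from the minimum at the reactant end of the path.

Two questions are open. How high is the climb to this four-membered arrangement? And what does the number do when we hand the same set of geometries to each of the other levels?

We take the shifts one level after another. For the step as we have drawn it, set against B3LYP-D3(BJ)/def2-SVP, M06-2X/def2-TZVP//B3LYP-D3(BJ)/def2-SVP raises the barrier, counted from the minimum at the reactant end of the path, by 4.1 kcal/mol, both in electronic energy in the gas phase. Then, for the same step, set against B3LYP-D3(BJ)/def2-SVP, ωB97M-V/def2-TZVP//B3LYP-D3(BJ)/def2-SVP raises the barrier, counted from the minimum at the reactant end of the path, by 1.9 kcal/mol, both in electronic energy in the gas phase.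

Now the barriers themselves, in the same order of levels: on the geometries optimised at B3LYP-D3(BJ)/def2-SVP, the saddle point's and those of the minima on both sides, the barrier in electronic energy above the minimum at the reactant end of the path in the gas phase comes to 59.4 kcal/mol at B3LYP-D3(BJ)/def2-SVP, 63.5 kcal/mol at M06-2X/def2-TZVP and 61.3 kcal/mol at ωB97M-V/def2-TZVP.

That leaves the two ends of the path. At the geometry's own level the calculation finds a reaction energy of 4.2 kcal/mol in electronic energy between the minima at the two ends of the path at B3LYP-D3(BJ)/def2-SVP in the gas phase. Next on the board comes a reaction energy of 4.8 kcal/mol in electronic energy between the minima at the two ends of the path at M06-2X/def2-TZVP//B3LYP-D3(BJ)/def2-SVP in the gas phase. We close the column with a reaction energy of 4.6 kcal/mol in electronic energy between the minima at the two ends of the path at ωB97M-V/def2-TZVP//B3LYP-D3(BJ)/def2-SVP in the gas phase.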